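Bonds come first, so I write the step out: `COC(=O)[N:9]=[N+:1]=[N-:8].C[C:5]([N+](=O)[O-])=[CH2:4]>>COC(=O)[N:9]1[N:1]=[N:8][C@:5](C)([N+](=O)[O-])[CH2:4]1`. Two bonds form, N9-C4 and N8-C5. N9-N1 drops to a single bond. C4-C5 drops to a single bond. N9 carries the methoxycarbonyl group. C5 carries the methyl group and the nitro group, and C4 is the methylene end. The product holds a ring of five atoms: N9, N1, N8, C5 and C4. The step drawn here, read from left to right, is a 1,3-dipolar cycloaddition of an azide to an alkene.

That settles the connectivity. Now I need energies. Here the level is B3LYP-D3(BJ)/def2-SVP in the gas phase, energies are told in electronic energy and a barrier is measured from the separated molecules, save where something else is named. I fix one set of structures: the saddle point and the minima on both sides were optimised at B3LYP-D3(BJ)/def2-SVP, and every other level is a single point on them. How high is the barrier at that level? What does the reaction energy come to? How far does each number differ at another level? I take the levels one at a time.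

I begin with the level of the geometries. The step has a 12.8 kcal/mol barrier above the separated molecules, in electronic energy at B3LYP-D3(BJ)/def2-SVP in the gas phase. From one side of the step to the other, the calculation finds a reaction energy of -27.0 kcal/mol between the separate, relaxed molecules of the two sides, in electronic energy at B3LYP-D3(BJ)/def2-SVP in the gas phase. That is my reference.

Now I change the level and keep the structures. I take B3LYP/6-31G(d). The step now has an 18.8 kcal/mol barrier above the separated molecules, in electronic energy at B3LYP/6-31G(d)//B3LYP-D3(BJ)/def2-SVP in the gas phase. For the two sides I get a reaction energy of -21.6 kcal/mol between the separate, relaxed molecules of the two sides, in electronic energy at B3LYP/6-31G(d)//B3LYP-D3(BJ)/def2-SVP in the gas phase. With B3LYP-D3(BJ)/def2-SVP as the reference, B3LYP/6-31G(d)//B3LYP-D3(BJ)/def2-SVP gives a barrier, counted from the separated molecules, that is 6.0 kcal/mol higher, in electronic energy in the gas phase.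

I stay with the same basis set and move to B3LYP-D3(BJ)/6-31G(d). This one yields a 12.3 kcal/mol barrier above the separated molecules, in electronic energy at B3LYP-D3(BJ)/6-31G(d)//B3LYP-D3(BJ)/def2-SVP in the gas phase. For the two sides it yields a reaction energy of -28.0 kcal/mol between the separate, relaxed molecules of the two sides, in electronic energy at B3LYP-D3(BJ)/6-31G(d)//B3LYP-D3(BJ)/def2-SVP in the gas phase. With B3LYP-D3(BJ)/def2-SVP as the reference, B3LYP-D3(BJ)/6-31G(d)//B3LYP-D3(BJ)/def2-SVP moves the barrier, counted from the separated molecules, by no more than 0.5 kcal/mol, in electronic energy in the gas phase: the two values count as about the same.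

One level remains, and I go to it directly: B3LYP-D3(BJ)/def2-TZVP. There the step has a 17.2 kcal/mol barrier above the separated molecules, in electronic energy at B3LYP-D3(BJ)/def2-TZVP//B3LYP-D3(BJ)/def2-SVP in the gas phase. Its two sides come out at a reaction energy of -20.2 kcal/mol between the separate, relaxed molecules of the two sides, in electronic energy at B3LYP-D3(BJ)/def2-TZVP//B3LYP-D3(BJ)/def2-SVP in the gas phase. With B3LYP-D3(BJ)/def2-SVP as the reference, B3LYP-D3(BJ)/def2-TZVP//B3LYP-D3(BJ)/def2-SVP gives a barrier, counted from the separated molecules, that is 4.4 kcal/mol higher, in electronic energy in the gas phase.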